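We start where the forecaster started, with nothing on the board but the drawing: `C[CH:4]=[CH2:3].N=[C:9]=[O:5]>>[H]/N=[C:9]1/[O:5][CH:4](C)[CH2:3]1`. The forecaster thought at once of a cycloaddition across two double bonds.

Let us read the drawing slowly before we go on with that thought. Partner A is `[CH2:3]=[CH:4]C`, which bears C3 and C4, and partner B is `N=[C:9]=[O:5]`, which bears O5 and C9. Partner A has a carbon-carbon double bond between C3 and C4, and C4 bears the methyl group. Partner B has C9 in the middle, with O5 on one side and the nitrogen on the other. Two new bonds form, C3-C9 and C4-O5. C4-C3 drops to a single bond. C9-O5 drops to a single bond too. The drawn product is `[H]/N=[C:9]1\[CH2:3][CH:4](C)[O:5]1`, a ring of four atoms made of C3, C9, O5 and C4, and the nitrogen stays outside that ring, doubly bonded to C9.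

Now we follow the forecaster's line on the left of the board. The forecaster reasoned that C9 should be the natural electrophilic site of the cumulene, and that C3 should attack it. The forecaster reasoned that the methyl group on C4 should support the partial positive charge expected there. The oxygen would then close onto C4. The forecaster guessed a figure for each forming bond at the saddle point, with C3-C9 the shorter of the two and C4-O5 still long.

For the energy, the forecaster argued that an alkene with no heteroatom or conjugating group should be a reluctant partner, and that the four-membered product should offer a small drive. The forecaster thought the step demanding, and it guessed a figure for the barrier above the complex of the two partners. The forecaster concluded that one bond largely formed and the other partly formed should put the saddle point in the central region of the path.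

The right side of the board is still empty, and we fill it from the calculation. We turn to the saddle point itself. The calculation finds a single imaginary frequency of 909i cm-1. Along the path the bonds change in one stage. Of the stretching of the two forming bonds in the imaginary mode, C3-C9 makes up 67%.

We take the bond between the two carbons to begin with. The optimised structure has a C3-C9 distance of 1.82 Å at the transition state. The forecast of 2.05 Å for C3-C9 is 0.23 Å longer than the calculated value. Now we go to the oxygen end of the ring, where the structure has a C4-O5 distance of 2.12 Å. The forecast of 2.30 Å for C4-O5 is 0.18 Å longer than the calculated value. For scale, we write beside these two a C3-C9 distance of 1.53 Å at the product end of the path and a C4-O5 distance of 1.46 Å.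

We want a second yardstick beside the lengths. By bond order is meant the Wiberg bond order in the IAO basis, by charge the IAO charge, at B3LYP-D3(BJ)/def2-SVP. How far have the new bonds come, then? The bond order of C3-C9 at the transition state, 0.55, is larger than that of C4-O5, 0.21. On the two bonds drawn double in the partners we find a bond order of 1.27 for C4-C3 at the transition state and a bond order of 1.44 for C9-O5. C3-C9 has covered 56% of the way to its product bond order, and C4-O5 has covered 24% of the way to its product bond order. On average the two forming bonds stand at 40% of their change in bond order. As for the look of the whole structure, the blind forecast that the transition state would be central does not hold: the saddle point is early.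

Next we sketch the orbitals of the two partners. The gap from the HOMO of partner B to the LUMO of partner A at B3LYP-D3(BJ)/def2-SVP, 8.7 eV, is larger than the gap from the HOMO of partner A to the LUMO of partner B at B3LYP-D3(BJ)/def2-SVP, 7.2 eV.

That leaves the energy, the last column on the board. What follows is electronic energy at ωB97M-V/def2-TZVP on geometries from B3LYP-D3(BJ)/def2-SVP in the gas phase wherever nothing else is named, with each barrier counted from the complex of the two partners. We begin with what it costs to bend each partner into its shape at the saddle point. The electronic distortion energy of partner A at B3LYP-D3(BJ)/def2-SVP in the gas phase, 10.5 kcal/mol, is smaller than that of partner B, 29.9 kcal/mol.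

Where do the two ends of the path stand relative to each other? Here we write down a reaction energy in electronic energy between the minima at the two ends of the path at ωB97M-V/def2-TZVP//B3LYP-D3(BJ)/def2-SVP in the gas phase that comes to 3.9 kcal/mol.

Last comes the climb itself, counted from the complex. With the saddle point and the minima on both sides kept as optimised at B3LYP-D3(BJ)/def2-SVP, the barrier in electronic energy above the complex of the two partners in the gas phase comes to 52.3 kcal/mol at B3LYP-D3(BJ)/def2-SVP, 55.8 kcal/mol at M06-2X/def2-TZVP and 54.0 kcal/mol at ωB97M-V/def2-TZVP. The blind forecast of 37.0 kcal/mol for the barrier in electronic energy above the complex of the two partners at ωB97M-V/def2-TZVP//B3LYP-D3(BJ)/def2-SVP in the gas phase lies 17.0 kcal/mol under the calculated value.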